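Student: How high is the barrier when these two molecules close a ring, and what does the transition state look like?

Tutor: Let us begin where a forecaster began who saw only the drawn structures. The forecaster thought of a cycloaddition between a three-atom unit and an alkene. It reasoned that reactions of this family with plain alkenes should have low barriers. The forecaster argued that counting from the complex should lighten the climb, because part of the price of bringing two molecules together would already be paid there. It thought that the alkyl groups on the alkene would offer no electronic help, and that the double substitution at one alkene carbon should add some cost. On the geometry, the forecaster pictured the carbon end of the three-atom unit approaching closer than the oxygen end. It expected the new carbon-carbon contact to be the tighter of the two, and it expected the substitution at the alkene carbon to stretch that contact somewhat. Finally, the forecaster reasoned that both new contacts should still be long compared with their final values, and that the reaction should release a great deal of free energy. It concluded that the saddle point should come early.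

Now let us read the structures ourselves and then go through the calculation. For names, partner A is `CC(C)[C:3]#[N+:8][O-:2]`, which bears O2, C3 and N8, and partner B is `[CH2:1]=[C:6](C)CO`, which bears C1 and C6. The whole change, with labels, is `CC(C)[C:3]#[N+:8][O-:2].C[C:6](CO)=[CH2:1]>>CC(C)[C:3]1=[N:8][O:2][CH2:1][C@:6]1(C)CO`. C3 carries the isopropyl group. C6 carries a methyl group and a hydroxymethyl group, and C1 is the methylene end of the alkene. Two bonds form: C3-C6 closes between the two carbons, and O2-C1 closes between the oxygen and the methylene end. The product is a five-membered ring in which C6 has four carbon neighbours.

How do the reacting atoms sit at the saddle point? They form a ring of five atoms, and the path runs in one stage. The vibration that carries the system over the top has a single imaginary frequency of 402i cm-1. For the carbon-carbon contact the optimised structure has a C3-C6 distance of 2.21 Å at the transition state, to be set beside a C3-C6 distance of 1.53 Å at the product end of the path. On this length, the blind forecast of 2.18 Å for C3-C6 at the transition state was 0.03 Å too short, which counts as a hit. The carbon-oxygen contact comes next: here we find an O2-C1 distance of 2.26 Å, and the finished ring has an O2-C1 distance of 1.43 Å at the product end of the path. The blind forecast of 2.35 Å for O2-C1 at the transition state was 0.09 Å too long, which counts as a hit.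

Lengths are one way of asking how much bonding is there; bond orders are another. A word on definitions: charges are IAO charges and bond orders are Wiberg bond orders in the IAO basis, at B3LYP-D3(BJ)/def2-SVP. For the two new bonds, the bond order of C3-C6 at the transition state, 0.30, and that of O2-C1, 0.26, are about the same. The bonds that were already present can be asked too: the saddle point shows a bond order of 2.10 for C3-N8 at the transition state, a bond order of 1.59 for C6-C1 and a bond order of 1.39 for N8-O2. Expressed as progress, on average the two forming bonds stand at 29% of their change in bond order. As to where on the path this point lies, the blind forecast that the transition state would be early holds: the saddle point is early.

Does charge pass between the two molecules? The analysis assigns a net charge of -0.02 e on partner A at the transition state and a net charge of 0.02 e on partner B at the transition state.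

That leaves your question about the height, and for that we need a convention: what follows is free energy (harmonic, 1 M) at ωB97M-V/def2-TZVP on geometries from B3LYP-D3(BJ)/def2-SVP in the gas phase wherever nothing else is named, with each barrier counted from the complex of the two partners. It helps to take the climb apart before we come to your number. Bending each molecule into its saddle-point form has a price, and the electronic distortion energy of partner A at B3LYP-D3(BJ)/def2-SVP in the gas phase, 19.6 kcal/mol, is larger than that of partner B, 7.3 kcal/mol. Against this stands an electronic interaction energy of -15.5 kcal/mol between the two distorted partners at the transition state at B3LYP-D3(BJ)/def2-SVP in the gas phase. The same analysis comes with a barrier in electronic energy above the separated molecules at B3LYP-D3(BJ)/def2-SVP in the gas phase that comes to 11.3 kcal/mol. On the far side of the saddle point, the ring closure ends with a reaction energy of -32.7 kcal/mol in free energy (harmonic, 1 M) between the minima at the two ends of the path at ωB97M-V/def2-TZVP//B3LYP-D3(BJ)/def2-SVP in the gas phase. The quantity you asked for is a barrier in free energy (harmonic, 1 M) above the complex of the two partners at ωB97M-V/def2-TZVP//B3LYP-D3(BJ)/def2-SVP in the gas phase that comes to 24.4 kcal/mol. Here the blind forecast of 16.0 kcal/mol for the barrier in free energy (harmonic, 1 M) above the complex of the two partners at ωB97M-V/def2-TZVP//B3LYP-D3(BJ)/def2-SVP in the gas phase was 8.4 kcal/mol too low.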